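Which bonds change in the step `[CH:2]#[N+:3][NH-:8].C[Si](C)(C)O[CH:5]=[CH2:1]>>C[Si](C)(C)O[C@@H:5]1[NH:8][N:3]=[CH:2][CH2:1]1`, and what does its barrier come to? In `[CH:2]#[N+:3][NH-:8]` the reacting atoms make a chain of three, C2, N3 and N8: C2 carries one hydrogen, N8 carries one hydrogen and the formal negative charge, and N3, in the middle, carries the formal positive charge and no group of its own. In `[CH2:1]=[CH:5]O[Si](C)(C)C` the reacting atoms are the two carbons of the double bond: C1 is a methylene end with two hydrogens, and C5 carries one hydrogen and the trimethylsilyloxy group, whose oxygen is bonded directly to C5. The silicon, with its three methyl groups, stands two bonds away from C5.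

The step drawn here, read from left to right, is a 1,3-dipolar cycloaddition of a nitrile imine to an alkene.

Each end of the chain of three is joined to one carbon of the double bond. C2 pairs with the methylene end, and the new bond C2-C1 forms; N8 pairs with the carbon that bears the oxygen, and the new bond N8-C5 forms. Two bonds form, and none is drawn as breaking. The triple bond C2-N3 becomes a double bond, and the double bond C1-C5 drops to a single bond. At the saddle point the reacting atoms form a ring of five atoms.

The product `C[Si](C)(C)O[C@H:5]1[CH2:1][CH:2]=[N:3][NH:8]1` holds a new ring of five atoms and no formal charges. In it N3 bears neither hydrogen nor charge, N8 keeps its hydrogen, and C5, with its hydrogen, the oxygen, C1 and N8, is a stereocentre drawn in one configuration.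

Geometries from B3LYP-D3(BJ)/def2-SVP; on them electronic energies in the gas phase, barriers from the separated molecules. The barrier of this step: 3.7 kcal/mol at B3LYP-D3(BJ)/def2-SVP; 5.9 kcal/mol at B3LYP-D3(BJ)/def2-TZVP; the move, +2.2 kcal/mol. The class's own record, 173 steps computed alike: a median move of +2.6 kcal/mol, eight of ten from +2.1 kcal/mol to +3.9 kcal/mol: this step lies inside that span. For a next step of this class computed alike: add the class's median to the barrier at B3LYP-D3(BJ)/def2-SVP and allow for 1.3 kcal/mol: so near the sum came to the barrier at B3LYP-D3(BJ)/def2-TZVP in eight of ten or more of these steps. This step's own sum, 6.3 kcal/mol, misses its barrier at B3LYP-D3(BJ)/def2-TZVP by 0.4 kcal/mol: within the allowance.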